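Begin at the reactant end of the path, before any bond has started to change. What do you have in front of you? Two ketenes, and the whole step as drawn runs `C[C:7](Cl)=[C:2]=O.BrC=[C:5]=[O:1]>>C[C@:7]1(Cl)[C:2](=O)[O:1]/[C:5]1=C/Br`. As drawn, from left to right, this step is a [2+2] cycloaddition of two ketenes to a 4-alkylidene beta-lactone (the diketene type).

Take the left-hand ketene, `C[C:7](Cl)=[C:2]=O`. Its two double bonds run from C7 through C2 to an unlabelled oxygen atom. C7 carries a methyl group and a chlorine atom, while C2 carries no group at all, just its two double bonds.

Now the right-hand ketene, `BrC=[C:5]=[O:1]`. Here C5 stands in the middle, with a double bond to O1 on one side and a double bond to an unlabelled carbon atom on the other. That outer carbon carries a bromine atom and a hydrogen atom, so the bromine stands one atom away from C5, whereas the chlorine stands directly on C7.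

Which atoms pair up? Look at the product, `C[C@:7]1(Cl)[C:2](=O)[O:1]/[C:5]1=C/Br`, and read round its ring: C7, C2, O1, C5, and back to C7. That is a ring of four atoms. The new carbon-carbon bond C7-C5 forms between the two ketenes. The new carbon-oxygen bond C2-O1 forms as well, and it closes the ring.

What happens to the old double bonds? C7-C2 drops to a single bond, and C5-O1 drops to a single bond. No bond breaks outright, since each of these pairs of atoms stays joined. Notice that the left-hand ketene reacts at its carbon-carbon double bond, while the right-hand ketene reacts at its carbon-oxygen double bond.

What stays as it was? C2 keeps its double bond to the unlabelled oxygen atom, which makes it the carbonyl carbon of the ring. C5 keeps its double bond to the bromine-bearing carbon, which now stands outside the ring. C7 ends up with four different neighbours: the methyl group, the chlorine atom, C2 and C5. The product is drawn with a defined configuration at C7 and a defined geometry at the double bond outside the ring.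

So where, on the path from these two ketenes to this ring, does the saddle point lie?

Counted from the complex of the two partners, the energies are electronic, at B3LYP-D3(BJ)/def2-SVP in the gas phase; how far a bond has come is measured by the share made of its change in Wiberg bond order from end to end of the path. 20.8 kcal/mol is the barrier, -32.8 kcal/mol the reaction energy. At the saddle point C7-C5 measures 1.94 Å (bond order 0.45) and C2-O1 measures 2.35 Å (bond order 0.11). There the two forming bonds have come 28% of their way on the mean; in its class, 251 steps computed alike, the median is 33% and eight of ten lie between 26% and 44%: this step lies inside that span. Of these steps the half with a reaction energy of -30.8 kcal/mol or under has its saddle points at a median of 28%, the other half at 39%: in this class the bonds have come less far at the saddle points of the more downhill steps; this step is of the more downhill half. Beside two other classes computed alike, from the most downhill on, each with its median reaction energy and the median of how far the bonds have come at its saddle points: a 1,3-dipolar cycloaddition of a nitrile ylide to an alkene, 166 steps: -61.9 kcal/mol, 23%; this step's class, 251 steps: -30.8 kcal/mol, 33%; a [1,5]-sigmatropic shift of a silyl group around a cyclopentadiene ring, 152 steps: +1.4 kcal/mol, 51%. Over the steps of this step's class the bond in C7-C5's place is the further along at the saddle point in 97 of every 100, the one in C2-O1's place in 0; in 3 the two are level or no call can be made; in this step C7-C5 is the further along. On a next step of this step's class allow for 11 points to either side of the class's median: eight of ten or more of its steps lie within that; less far the more downhill that next step is. At the more reliable ωB97M-V/def2-TZVP the median reaction energy for the 1,3-dipolar cycloaddition of a nitrile ylide to an alkene would be about -70 kcal/mol in place of -61.9 kcal/mol.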